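`[CH2:7]=[N+:3]=[N-:4].CC/[CH:5]=[CH:1]/[N+](=O)[O-]>>CC[C@H:5]1[CH2:7][N:3]=[N:4][C@@H:1]1[N+](=O)[O-]`

`[CH2:7]=[N+:3]=[N-:4].CO/[CH:5]=[CH:1]/[N+](=O)[O-]>>CO[C@H:5]1[CH2:7][N:3]=[N:4][C@@H:1]1[N+](=O)[O-]`

The two reactions drawn here belong to one class: read from left to right, each is a 1,3-dipolar cycloaddition of a diazo compound to an alkene.

One group separates the two: the ethyl member has an ethyl group on C5, and the methoxy member has a methoxy group on that same carbon, attached through its oxygen. Every other atom is common to both drawings. One partner in both members is diazomethane, with C7 as its carbon end, N3 in the middle and N4 at the other end. The other partner is an alkene with a C5-C1 double bond, drawn trans, with the nitro group on C1 and one hydrogen on each of the two alkene carbons. In both members two bonds form: C7-C5 and N4-C1. No bond is drawn as breaking outright. C7-N3 drops to a single bond, and C5-C1 drops to a single bond. The changed group sits directly on C5, an atom that gains a new bond, and C1 is its next-door carbon. Each product is a five-membered ring of C5, C7, N3, N4 and C1, with a double bond between the two nitrogens. C7 is a ring methylene, C1 keeps the nitro group, and C5 keeps the ethyl group in the ethyl member and the methoxy group in the methoxy member.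

Both kinds of energy are computed on one set of geometries, optimised at B3LYP-D3(BJ)/def2-SVP, with the harmonic frequencies from there; a gap is called only where it is larger than 1.0 kcal/mol; all barriers here come from one level, B3LYP-D3(BJ)/def2-SVP, in the gas phase; the two barriers have the same kind of zero: the separated molecules; the free energies are for 298.15 K, each molecule taken as an ideal gas at 1 atm; at the saddle point the two molecules move as one: of two molecules' translation and rotation only one molecule's is left, and the free energy counts that loss where the electronic energy does not.

In electronic energy one finds a barrier of 7.1 kcal/mol for the ethyl member and of 11.6 kcal/mol for the methoxy member; between the two lies a gap of 4.5 kcal/mol, the ethyl member being the lower.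

The ethyl member's barrier stands at 20.6 kcal/mol and the methoxy member's at 24.8 kcal/mol in free energy: the ethyl member has the lower barrier, by 4.2 kcal/mol.

From electronic energy to free energy the ethyl member's barrier moves by +13.5 kcal/mol and the methoxy member's by +13.2 kcal/mol; taken as the methoxy member's barrier less the ethyl member's, the gap is +4.5 kcal/mol in electronic energy and +4.2 kcal/mol in free energy, a move of 0.3 kcal/mol.

Over 124 counted pairs, made of 143 reactions of this class, 13.7 kcal/mol is the median size of a barrier's move and 0.5 kcal/mol that of a gap's; eight of ten gaps move by 1.0 kcal/mol or less; where the gap is called in electronic energy, in 103 pairs, the order holds in free energy in 100, turns in none and is too close to call in 3; the class's count takes in this pair too.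

Should a further pair of this class come up, carry the gap over from electronic energy to free energy unchanged and allow 1.0 kcal/mol, which covers eight cases of ten; a barrier by itself moves by 13.7 kcal/mol in the median, at least twice as far as a gap (0.5 kcal/mol); these numbers leave aside how near the harmonic treatment comes to the truth.

For this pair the gap's move is 0.3 kcal/mol: within the 1.0 kcal/mol that covers eight cases of ten; the pair's order holds: the ethyl member has the lower barrier in electronic energy and in free energy.

How often such an estimate holds was counted on some computed cases of the class; for further cases it may hold less often.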